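`N#C[C:4]1=[C:11](C#N)[C@@:10]2(c3cccnc3)[CH:2]=[CH:5][C@@H:9]1[CH2:8][CH2:7]2`

Which bonds have to be made and which broken, with C10-C7 and C9-C8 as the candidates, in the step `N#C[C:4]1=[C:11](C#N)[C@@:10]2(c3cccnc3)[CH:2]=[CH:5][C@@H:9]1[CH2:8][CH2:7]2>>N#C[c:4]1[c:11](C#N)[c:10](-c2cccnc2)[cH:2][cH:5][cH:9]1.[CH2:8]=[CH2:7]`?

As drawn, from left to right, this step is a retro-Diels-Alder loss of an alkene from a bicyclooctadiene to an arene.

C10-C7 breaks and C9-C8 breaks. No bond forms between atoms that stand apart in the reactant. C8-C7, a single bond in the reactant, rises to a double bond, and C8 and C7 leave as ethene, one of the two products.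

What is the reactant? It is a bicyclic diene with C9 and C10 as its bridgeheads, joined by three two-carbon bridges. One bridge is C11-C4, drawn double, with a cyano group on each of its carbons; C11 is bonded to C10 and C4 to C9. The second is C5-C2, drawn double, with one hydrogen on each carbon; C2 is bonded to C10 and C5 to C9. The third is C8-C7, with two hydrogens on each carbon; C7 is bonded to C10 and C8 to C9.

What stands at the two carbons that give up the ethene unit? C10 carries a pyridyl group, bound through the ring carbon one atom removed from the ring nitrogen. C9 carries a hydrogen atom.

What is the other product? It is an arene, a six-membered carbon ring. C10-C11, C10-C2, C4-C9 and C9-C5, drawn single in the reactant, gain double-bond character. C11-C4 and C5-C2, drawn double in the reactant, are ring bonds of the arene.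

A reaction energy is the difference between the separate, relaxed molecules of the two sides; one set of geometries, optimised at B3LYP-D3(BJ)/def2-SVP, serves both levels; electronic energies in the gas phase are used throughout.

For this step the calculation gives a reaction energy of -9.7 kcal/mol at B3LYP/def2-SVP and of -0.9 kcal/mol at B3LYP-D3(BJ)/def2-SVP; the shift is +8.8 kcal/mol.

In this class, with 149 steps counted, the median shift is +8.0 kcal/mol, with eight of ten between +7.2 kcal/mol and +9.4 kcal/mol; this step is among those counted and lies inside that span.

With a further step of this class in hand, add 8.0 kcal/mol to its reaction energy at B3LYP/def2-SVP to estimate the one at B3LYP-D3(BJ)/def2-SVP, with a margin of 1.4 kcal/mol (how far the span above reaches from its median); such a margin covers the move from one level to the other and says nothing of the error left at the second.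

Applied to this step, the rule turns -9.7 kcal/mol into -1.7 kcal/mol (plus 8.0 kcal/mol), where B3LYP-D3(BJ)/def2-SVP gives -0.9 kcal/mol; the difference, 0.8 kcal/mol, is inside the margin. On the same geometries the more reliable ωB97M-V/def2-TZVP gives this step a reaction energy of +3.0 kcal/mol. Whether the step is uphill or downhill therefore depends on the level.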